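`[CH2:4]=[NH+:1][CH2-:8].Fc1c(F)c(F)c([C:2]#[CH:7])c(F)c1F`

Only one thing differs between the two reactions: the group on C2. One alkyne is `C#Cc1c(F)c(F)c(F)c(F)c1F`, carrying pentafluorophenyl. The other is `C#Cc1cccc(Cl)c1`, carrying 3-chlorophenyl. The other reactant is the same in both: `C=[NH+][CH2-]`. I write out the labelled reactions, `[CH2:4]=[NH+:1][CH2-:8].Fc1c(F)c(F)c([C:2]#[CH:7])c(F)c1F>>Fc1c(F)c(F)c([C:2]2=[CH:7][CH2:4][NH:1][CH2:8]2)c(F)c1F` for the pentafluorophenyl member and `[CH2:4]=[NH+:1][CH2-:8].Clc1cccc([C:2]#[CH:7])c1>>Clc1cccc([C:2]2=[CH:7][CH2:4][NH:1][CH2:8]2)c1` for the 3-chlorophenyl member.

I read the labels. C4 and C8 are the two ends of the small reactant, with N1 between them. C2 and C7 are the alkyne carbons. C4-C7 forms. C8-C2 forms. That closes a ring of five atoms: C2, C7, C4, N1 and C8. C4-N1 drops to a single bond. C7-C2 is drawn triple in the alkyne and double in the ring.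

Where does the varied group sit? On C2 itself, an atom that gains a bond. C7 carries a hydrogen in both members.

My questions are now clear. How high is the barrier in each member? What happens at C8-C2, the new bond at the group's own carbon? What happens at C4-C7, on the other alkyne carbon? How evenly do the two new bonds grow? Where does the step end?

I take the barrier now. Unless something else is named, barriers are counted from the separated molecules and given in electronic energy, in the gas phase, at ωB97M-V/def2-TZVP//B3LYP-D3(BJ)/def2-SVP. Across the pair, from the pentafluorophenyl member to the 3-chlorophenyl member the barrier in electronic energy above the separated molecules at ωB97M-V/def2-TZVP//B3LYP-D3(BJ)/def2-SVP in the gas phase goes up by 2.3 kcal/mol, from -2.2 kcal/mol to 0.1 kcal/mol.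

Next I look at the two saddle points. For the bonds I need a yardstick: by bond order is meant the Wiberg bond order in the IAO basis, at B3LYP-D3(BJ)/def2-SVP. I start with C8-C2, at the carbon that bears the group, and then go to C4-C7. How far has each come in each member, and how evenly do they change? The two members are about the same in the mean share of their change in bond order that the two forming bonds have made, the share of its change in bond order that C4-C7 has made, the share of its change in bond order that C8-C2 has made and the synchronicity, all at the transition state. I take that as it stands.

Where do the saddle points sit along the path? The transition state is early in both members.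

Now the end of the step, the finished ring with its double bond between C2 and C7. The reaction energy in electronic energy between the separate, relaxed molecules of the two sides at ωB97M-V/def2-TZVP//B3LYP-D3(BJ)/def2-SVP in the gas phase for the pentafluorophenyl member, -88.8 kcal/mol, and that for the 3-chlorophenyl member, -87.9 kcal/mol, are about the same.

One last look at the barriers, now at the level used for the geometries. The barrier in electronic energy above the separated molecules at B3LYP-D3(BJ)/def2-SVP in the gas phase for the 3-chlorophenyl member, -2.4 kcal/mol, is higher than that for the pentafluorophenyl member, -5.1 kcal/mol.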